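`[CH3:4][OH:9].N#Cc1ccc(C[CH:3]=[O:8])cc1>>[CH2:4]=[O:9].N#Cc1ccc(C[CH2:3][OH:8])cc1`

`[CH3:4][OH:9].FC[CH:3]=[O:8]>>[CH2:4]=[O:9].FC[CH2:3][OH:8]`

As drawn, from left to right, either reaction is an uncatalysed transfer of two hydrogens from an alcohol to a carbonyl group.

Swap one group and you go from one reaction to the other: the 4-cyanophenyl member carries a 4-cyanophenyl ring where the fluoro member carries a fluorine atom. That group sits on the methylene carbon of the aldehyde, and that carbon is bonded to the carbonyl carbon C3. The group therefore stands next to a reacting atom, on a carbon that itself gains or loses no bond. In the 4-cyanophenyl member the cyano group stands para on the ring, opposite the methylene carbon and away from the reacting atoms. Everything else is the same in both. Methanol is the alcohol: C4 carries H4, and O9 carries H9. The aldehyde has C3 double-bonded to O8. Two bonds form: H4-C3 and H9-O8. Two break: H4-C4 and O9-H9. H4 passes from C4 to C3, and H9 passes from O9 to O8. C4-O9 rises to a double bond and C3-O8 drops to a single bond. Methanol ends as formaldehyde. The aldehyde ends as a primary alcohol that still carries its group, a substituted ethanol.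

Gaps of 1.0 kcal/mol or less are left uncalled; each structure is the one optimised at B3LYP-D3(BJ)/def2-SVP, whatever the level of its energy; both members' barriers are counted from the separated molecules; all barriers here are electronic energies in the gas phase.

At B3LYP/def2-SVP one finds a barrier of 25.2 kcal/mol for the 4-cyanophenyl member and of 22.9 kcal/mol for the fluoro member, a gap of 2.3 kcal/mol with the fluoro member as the lower.

The 4-cyanophenyl member comes to a barrier of 19.7 kcal/mol at B3LYP-D3(BJ)/def2-SVP, the fluoro member to one of 19.6 kcal/mol: the two lie 0.1 kcal/mol apart, too close to call.

The barriers move by -5.5 kcal/mol for the 4-cyanophenyl member and by -3.3 kcal/mol for the fluoro member between B3LYP/def2-SVP and B3LYP-D3(BJ)/def2-SVP; taken as the fluoro member's barrier less the 4-cyanophenyl member's, the gap is -2.3 kcal/mol at B3LYP/def2-SVP and -0.1 kcal/mol at B3LYP-D3(BJ)/def2-SVP, a move of 2.2 kcal/mol.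

Across 250 counted pairs of 226 reactions in this class, the sizes of the moves have these medians: 5.2 kcal/mol for a barrier, 0.6 kcal/mol for a gap; for eight of ten gaps the move is 1.2 kcal/mol or less; where the gap is called at B3LYP/def2-SVP, in 144 pairs, the order holds at B3LYP-D3(BJ)/def2-SVP in 111, turns in none and is too close to call in 33; the count holds this pair too.

When a further pair of the class is taken up, the gap at B3LYP/def2-SVP stands for the gap at B3LYP-D3(BJ)/def2-SVP, give or take 1.2 kcal/mol in eight cases of ten; a barrier by itself moves by 5.2 kcal/mol in the median, at least twice as far as a gap (0.6 kcal/mol); how true either level is lies outside these numbers.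

The gap of this pair moves by 2.2 kcal/mol, which lies beyond the 1.2 kcal/mol of eight in ten; the order of the two is called at B3LYP/def2-SVP and too close to call at B3LYP-D3(BJ)/def2-SVP.

How often such an estimate holds was counted on some computed cases of the class; for further cases it may hold less often.

B3LYP-D3(BJ)/def2-SVP puts the barriers too low: on the same geometries ωB97M-V/def2-TZVP gives 29.3 kcal/mol for the 4-cyanophenyl member and 29.0 kcal/mol for the fluoro member.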